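Question: for the step `CCN(C)C[CH2:2][CH2:3][OH:6]>>[H]/[O+:6]=[C-:3]\[H].CCN(C)C[CH3:2]`, how high is the barrier at each level of theory available, and how far does each value lie from the value at the level of the geometry?

C3 carries the hydroxyl group with O6 and two hydrogens, one of them H3. Its neighbour C2 is a methylene, and one further methylene separates C2 from the tertiary amine nitrogen, which also bears an ethyl and a methyl group. As drawn, H3 passes from C3 to C2: the C2-H3 bond forms, the C3-H3 and C3-C2 bonds break, and C3-O6 rises to a double bond. The products are `CCN(C)C[CH3:2]`, with a methyl end at C2, and `[H]/[C-:3]=[O+:6]\[H]`, drawn with a formal plus charge on O6 and a formal minus charge on C3. At the saddle point three of the four named atoms form a ring, and a bond that changes lies outside it.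

The saddle point and the minima on both sides were optimised at B3LYP-D3(BJ)/def2-SVP, and every other level named below is a single point on those geometries. How high is the saddle point, how far apart are the two ends of the path, and how far do these values differ from level to level?

For the energies, what follows is electronic energy at B3LYP-D3(BJ)/def2-SVP in the gas phase wherever nothing else is named, with each barrier counted from the minimum at the reactant end of the path. The calculation gives an 81.9 kcal/mol barrier in electronic energy above the minimum at the reactant end of the path at B3LYP-D3(BJ)/def2-SVP in the gas phase. For the two ends of the path it gives a reaction energy of 61.4 kcal/mol in electronic energy between the minima at the two ends of the path at B3LYP-D3(BJ)/def2-SVP in the gas phase.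

Of the single points, B3LYP/def2-SVP comes first: it shares its basis set with the level of the geometry. Here the step has an 82.5 kcal/mol barrier in electronic energy above the minimum at the reactant end of the path at B3LYP/def2-SVP//B3LYP-D3(BJ)/def2-SVP in the gas phase. The two ends are separated by a reaction energy of 60.9 kcal/mol in electronic energy between the minima at the two ends of the path at B3LYP/def2-SVP//B3LYP-D3(BJ)/def2-SVP in the gas phase. At B3LYP-D3(BJ)/def2-SVP, in electronic energy, the D3(BJ) dispersion term moves the barrier, counted from the minimum at the reactant end of the path, by 0.6 kcal/mol, which counts as about the same.

The two remaining levels share a basis set, and each has its own functional; take them one functional after another. The single point at M06-2X/def2-TZVP comes next. The step now has an 87.6 kcal/mol barrier in electronic energy above the minimum at the reactant end of the path at M06-2X/def2-TZVP//B3LYP-D3(BJ)/def2-SVP in the gas phase, and its two ends are separated by a reaction energy of 63.3 kcal/mol in electronic energy between the minima at the two ends of the path at M06-2X/def2-TZVP//B3LYP-D3(BJ)/def2-SVP in the gas phase. Going from B3LYP-D3(BJ)/def2-SVP to M06-2X/def2-TZVP//B3LYP-D3(BJ)/def2-SVP, in electronic energy in the gas phase, raises the barrier, counted from the minimum at the reactant end of the path, by 5.6 kcal/mol.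

The last single point yields an 86.6 kcal/mol barrier in electronic energy above the minimum at the reactant end of the path at ωB97M-V/def2-TZVP//B3LYP-D3(BJ)/def2-SVP in the gas phase. The two ends are separated by a reaction energy of 61.2 kcal/mol in electronic energy between the minima at the two ends of the path at ωB97M-V/def2-TZVP//B3LYP-D3(BJ)/def2-SVP in the gas phase. Going from B3LYP-D3(BJ)/def2-SVP to ωB97M-V/def2-TZVP//B3LYP-D3(BJ)/def2-SVP, in electronic energy in the gas phase, raises the barrier, counted from the minimum at the reactant end of the path, by 4.7 kcal/mol.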